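In `C[C@:1]1([C:5](=O)CC#N)[CH:4]=[CH:8][CH:3]=[CH:9]1>>C[C:1]1=[CH:9][CH:3]=[CH:8][C@@H:4]1[C:5](=O)CC#N`, C5-C4 has to be made and C5-C1 has to be broken: how far apart do the barriers of this step lie at two kinds of calculation, and what should I allow for on the next step like it?

The step drawn here, read from left to right, is a [1,5]-sigmatropic shift of an acyl group around a cyclopentadiene ring.

Start with the molecule on the left. The reactant is a cyclopentadiene: a ring of five carbon atoms with two carbon-carbon double bonds and one saturated ring carbon. That saturated carbon is C1. It bears a methyl group and an acyl group and is joined in the ring to C4 and C9; the two ring branches differ only in their labels, so it is not a stereocentre, despite the stereo mark in the drawing. The acyl group is attached through its carbonyl carbon, C5, and C5 also bears a methylene group that carries a cyano group. Around the ring the atoms run C1, C4, C8, C3, C9 and back to C1, and C4, C8, C3 and C9 each bear one hydrogen. The double bonds of the reactant are C4-C8 and C3-C9, while C8-C3 and C1-C9 are single bonds.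

Now the changes. The acyl group moves from C1 to its ring neighbour C4: C5-C1 breaks and C5-C4 forms. C4-C8 drops to a single bond, and so does C3-C9. C8-C3 rises to a double bond, and so does C1-C9. The product is a cyclopentadiene again, in which C4 is the saturated ring carbon and the stereocentre, bearing its hydrogen and the acyl group, and C1 is a double-bonded ring carbon bearing the methyl group alone.

Electronic energies in the gas phase, barriers from the reactant at its lowest located minimum; both levels on geometries from B3LYP-D3(BJ)/def2-SVP. The barrier of this step: 19.7 kcal/mol at B3LYP-D3(BJ)/def2-SVP; 20.2 kcal/mol at B3LYP-D3(BJ)/def2-TZVP; the move, +0.5 kcal/mol. Eight of ten of the 136 steps of its class computed alike show a move between -0.4 kcal/mol and +0.8 kcal/mol, with a median of +0.3 kcal/mol: this step lies inside that span. Between B3LYP-D3(BJ)/def2-SVP and B3LYP-D3(BJ)/def2-TZVP the class's median move is small, +0.3 kcal/mol: on a next step of this class computed alike it is the allowance that counts: 0.7 kcal/mol around the barrier at B3LYP-D3(BJ)/def2-SVP with the median added, as in eight of ten or more of these steps. This step's own sum, 20.0 kcal/mol, misses its barrier at B3LYP-D3(BJ)/def2-TZVP by 0.2 kcal/mol: within the allowance; with nothing added the two barriers lie 0.5 kcal/mol apart; this step is itself among the 136 steps counted.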